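Student: Which atoms change partners in this step, and what should I take from it for a further step of its class?

Tutor: Start with the groups at the reacting atoms, read straight off the drawing: `C/[N:5]=[CH:1]/[O:9][C:7](=O)c1ccccc1Cl>>C[N:5]([CH:1]=[O:9])[C:7](=O)c1ccccc1Cl`. The step drawn here, read from left to right, is a Mumm rearrangement.

On the left stands a single neutral molecule, a chain of atoms that ends in a benzene ring. N5 carries a methyl group and is joined by a double bond to C1. C1 carries one hydrogen and a single bond to O9. O9 links C1 to C7, a carbonyl carbon whose remaining neighbour is the benzene ring. That ring has a chlorine on the carbon next to the one bearing C7.

On the right stands a single neutral molecule again, built from the same atoms. N5 bears three carbon groups: the methyl group, a formyl group made up of C1 and O9, and the chlorobenzoyl group through C7. The new bond is N5-C7, and O9-C7 breaks: C7 passes from O9 to N5, taking its carbonyl oxygen and its ring with it. Between the atoms of the former chain, C1-N5 drops to a single bond and C1-O9 rises to a double bond.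

All energies are electronic energies in the gas phase; the two levels differ in how the energy is computed, not in the structures: the geometries are those of B3LYP-D3(BJ)/def2-SVP; by reaction energy is meant the difference between the reactant and the product, each at its lowest located minimum. From B3LYP/def2-SVP to B3LYP-D3(BJ)/def2-SVP this step's reaction energy goes from -17.2 kcal/mol to -20.7 kcal/mol; the shift is -3.5 kcal/mol. In this class, with 147 steps counted, the shift has a median of -2.5 kcal/mol, eight of ten from -3.3 kcal/mol to -1.1 kcal/mol; among those counted, this step lies under that span. With a further step of this class in hand, its reaction energy at B3LYP/def2-SVP less 2.5 kcal/mol stands for the one at B3LYP-D3(BJ)/def2-SVP; 1.4 kcal/mol is the margin, that span's farthest reach from its median; such a margin covers the move from one level to the other and says nothing of the error left at the second. On this step: -17.2 kcal/mol less 2.5 kcal/mol gives -19.7 kcal/mol; the calculation at B3LYP-D3(BJ)/def2-SVP has -20.7 kcal/mol, 1.0 kcal/mol away, inside the margin; a step beyond the span's end nearer the median can still lie inside the margin, which is the span's longer side.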